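Question: for the closure of `[H]/N=C(N)\C(C)=N\O` to `CC12NC1(N)N2O`, how high is the barrier, how long are the two new bonds at the saddle point, and where on the path does that saddle point lie?

The forecaster could see the two drawn structures, the list of changing bonds, the method and the medium. It saw no energy, no distance and no bond order. With labels the step reads `[H]/[N:9]=[C:7](N)\[C:3](C)=[N:8]\O>>C[C:3]12[NH:9][C:7]1(N)[N:8]2O`.

The drawing itself gives the following. In the reactant, N9 is double bonded to C7, and C7 also carries an amino group. C7 is joined by a single bond to C3, which bears a methyl group and is double bonded to N8. N8 carries a hydroxyl group and N9 a hydrogen. In the product, C7-N8 forms and C3-N9 forms. Each nitrogen then bridges the two carbons, so two three-membered rings share the edge between C3 and C7. C7-N9 drops to a single bond, and C3-N8 drops to a single bond. The four reacting atoms make up a ring of four at the transition state.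

The forecaster reasoned that two imine units adding to each other within one conjugated chain would be a forbidden process, and it expected a costly transition state on that ground. It thought that the amino and methyl groups would stabilise the conjugated reactant, and that giving up this conjugation should add to the cost. The forecaster judged that the bicyclic product should lie well above the reactant in energy, so that the transition state would look like the product and come late. The forecaster inferred that both new bonds should already be short at that point. It expected N9 to be the better nucleophile, and it thought that the amino group would deactivate C7, so that C3-N9 should be the shorter of the two contacts.

Now the calculation, geometry first. It locates a saddle point with a single imaginary frequency of 442i cm-1, and the path runs in one stage. The calculation gives 1.90 Å for C7-N8 and 1.77 Å for C3-N9 at the transition state. At the other end of the path it gives a C7-N8 distance of 1.48 Å at the product end of the path and a C3-N9 distance of 1.47 Å.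

How far the bonding has changed needs a definition: bond orders are Wiberg bond orders in the IAO basis and charges are IAO charges, at B3LYP-D3(BJ)/def2-SVP. By that count the calculation gives a bond order of 0.44 for C7-N8 at the transition state and a bond order of 0.65 for C3-N9. The two former double bonds show a bond order of 1.19 for C7-N9 and a bond order of 1.18 for C3-N8. In terms of progress, C7-N8 has covered 49% of the way to its product bond order, while C3-N9 has covered 67% of the way to its product bond order. For the pair, on average the two forming bonds stand at 58% of their change in bond order. The calculation also gives a synchronicity of 0.84 at the transition state.

The energies need a convention: what follows is electronic energy at M06-2X/def2-TZVP on geometries from B3LYP-D3(BJ)/def2-SVP in the gas phase wherever nothing else is named, with each barrier counted from the minimum at the reactant end of the path. The calculation gives an 81.7 kcal/mol barrier in electronic energy above the minimum at the reactant end of the path at M06-2X/def2-TZVP//B3LYP-D3(BJ)/def2-SVP in the gas phase. For the step as a whole it gives a reaction energy of 61.9 kcal/mol in electronic energy between the minima at the two ends of the path at M06-2X/def2-TZVP//B3LYP-D3(BJ)/def2-SVP in the gas phase. As a check across methods, on this one geometry the barrier in electronic energy above the minimum at the reactant end of the path in the gas phase comes to 81.6 kcal/mol at B3LYP-D3(BJ)/def2-SVP, 81.5 kcal/mol at ωB97M-V/def2-TZVP and 81.7 kcal/mol at M06-2X/def2-TZVP.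

The verdicts, item by item. On the barrier: the blind forecast of 65.0 kcal/mol for the barrier in electronic energy above the minimum at the reactant end of the path at M06-2X/def2-TZVP//B3LYP-D3(BJ)/def2-SVP in the gas phase came out 16.7 kcal/mol too low. On the place of the saddle point along the path: the blind forecast that the transition state would be late does not hold: this is a central transition state. On the bond from the oxime nitrogen to the amidine carbon: the blind forecast of 1.95 Å for C7-N8 at the transition state came out 0.05 Å too long, which counts as a hit. On the other new bond: the forecast of 1.85 Å for C3-N9 came out 0.08 Å too long, which counts as a hit.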